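We start where the forecaster started, with nothing but the drawing on the board: `C[Si](C)(C)C[C:8]1=[C:5](C(F)(F)F)[CH2:2][C:3](=[O:1])[CH2:4]1>>C[Si](C)(C)C[C:8]([C:5](C(F)(F)F)=[CH2:2])=[CH2:4].[C-:3]#[O+:1]`. The forecaster thought at once of the carbonyl carbon C3, sitting across the ring from the double bond between C8 and C5. The step drawn here, read from left to right, is a cheletropic loss of carbon monoxide from a cyclic ketone to a diene.

Let us read the drawing slowly before anything else. The reactant is a ketone in a five-membered ring. C3 carries the oxygen O1, and the methylene carbons C2 and C4 flank it on either side. C5 bears the trifluoromethyl group, C8 bears the trimethylsilylmethyl group, and a double bond joins C5 and C8. On the right of the arrow, C2-C3 and C4-C3 break, and C3 leaves with O1 as carbon monoxide. C2-C5 rises to a double bond, C8-C4 rises to a double bond, C3-O1 rises to a triple bond, and C5-C8 drops to a single bond.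

Now we follow the forecaster through the substituents. The forecaster noted that neither group sits on a bond that breaks. The forecaster reasoned that the trifluoromethyl group on C5 would draw density from the forming double bond to C2. It inferred that C2-C3 would be somewhat reluctant to lengthen. The forecaster reasoned that the trimethylsilylmethyl group on C8 would donate into the forming double bond to C4 and ease the lengthening of C4-C3. The forecaster expected a somewhat unsymmetrical transition state with C4-C3 the longer of the two stretched bonds. It guessed a figure for each of them.

The forecaster then turned to the cost of the step. The forecaster judged the driving force to be weak for what the step must pay. It expected a large enthalpic cost that the escaping gas should offset only in part. The forecaster inferred a figure for the free-energy barrier from that balance. The forecaster pictured the breaking bonds partway gone and the diene partly formed, and it concluded that the transition state would be central.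

With that on the board, we open the calculation and take the geometry to begin with. The saddle point has a single imaginary frequency of 480i cm-1. We go to the bond on the trifluoromethyl side of the ring. The optimised structures have a C2-C3 distance of 1.53 Å at the reactant end of the path and a C2-C3 distance of 2.11 Å at the transition state. The forecast of 2.12 Å for C2-C3 was 0.01 Å too long, which counts as a hit. We cross to the bond on the silyl side. Here the calculation has a C4-C3 distance of 1.53 Å at the reactant end of the path and a C4-C3 distance of 2.16 Å at the transition state. The forecast of 2.24 Å for C4-C3 was 0.08 Å too long, which counts as a hit. We write the two stretched bonds next to each other: C2-C3 at the transition state, 2.11 Å, is shorter than C4-C3, 2.16 Å.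

Distances alone leave open how far the electrons have moved, so we need a second measure. The charges are IAO charges and the bond orders are of Wiberg's kind, in the IAO basis, at B3LYP-D3(BJ)/def2-SVP. The two breaking bonds stand at a bond order of 0.41 for C2-C3 at the transition state and a bond order of 0.39 for C4-C3. Around the rest of the ring we read a bond order of 1.40 for C2-C5 and a bond order of 1.41 for C8-C4. The central bond of the diene has a bond order of 1.32 for C5-C8, and the departing carbonyl has a bond order of 2.27 for C3-O1.

How far has each breaking bond come? C2-C3 has covered 58% of the way to its product bond order, and C4-C3 has covered 60% of the way to its product bond order. On average the two breaking bonds stand at 59% of their change in bond order. The calculation adds a synchronicity of 0.98 at the transition state, and at the transition state, C4-C3 and C2-C3 are about equally far along. The blind forecast that the transition state would be central holds: the saddle point is central.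

What does the motion through the saddle point look like? C2-C3 makes up 54% of the stretching of the two breaking bonds in the imaginary mode, and C4-C3 makes up 46% of the stretching of the two breaking bonds in the imaginary mode. Along the whole way, the path has a single stage.

Next we write the charges beside the atoms. The carbonyl carbon C3 carries 0.40 e on C3 at the reactant end of the path and 0.21 e on C3 at the transition state. The methylene carbon C2 has -0.30 e on C2 at the reactant end of the path and -0.25 e on C2 at the transition state. Its counterpart C4 has -0.30 e on C4 at the reactant end of the path and -0.29 e on C4 at the transition state.

That leaves the energies, and we fix the convention before writing any of them down: energies are given in free energy (harmonic, 1 atm) at ωB97M-V/def2-TZVP//B3LYP-D3(BJ)/def2-SVP in the gas phase, unless something else is named, and a barrier is counted from the reactant at its lowest located minimum. Across the whole step, from the ketone to the diene and carbon monoxide, the calculation has a reaction energy in free energy (harmonic, 1 atm) between the separate, relaxed molecules of the two sides at ωB97M-V/def2-TZVP//B3LYP-D3(BJ)/def2-SVP in the gas phase that comes to 13.9 kcal/mol. Now the climb itself: keeping the structures of the saddle point and of the minima on both sides as B3LYP-D3(BJ)/def2-SVP gave them, the barrier in free energy (harmonic, 1 atm) above the reactant at its lowest located minimum in the gas phase is 53.3 kcal/mol at B3LYP-D3(BJ)/def2-SVP, 60.6 kcal/mol at PBE0-D3(BJ)/def2-SVP, 58.6 kcal/mol at ωB97X-D/6-311+G(d,p), 58.3 kcal/mol at ωB97X-D/def2-TZVP and 55.0 kcal/mol at ωB97M-V/def2-TZVP. The blind forecast of 46.0 kcal/mol for the barrier in free energy (harmonic, 1 atm) above the reactant at its lowest located minimum at ωB97M-V/def2-TZVP//B3LYP-D3(BJ)/def2-SVP in the gas phase was 9.0 kcal/mol too low.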